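A: Look at the drawing: `N#C[C:1]1=[C:4](C#N)[C@@:9]2(c3ncco3)[CH:2]=[CH:11][C@@H:7]1[CH2:10][CH2:8]2>>N#C[c:1]1[c:4](C#N)[c:9](-c2ncco2)[cH:2][cH:11][cH:7]1.[CH2:10]=[CH2:8]`. C9 is quaternary and bears the oxazolyl group, while C7 bears a single hydrogen. C4 is bonded to C9 and C1 is bonded to C7, and each of these two carbons holds a cyano group.

B: And the rest of the skeleton?

A: C1-C4 is drawn as a double bond in the reactant, and so is C11-C2. C10 and C8 are two methylene carbons joined to each other, C10 to C7 and C8 to C9.

B: So what has to go?

A: C9-C8 and C7-C10 break. The two methylene carbons leave as ethylene, and a benzene ring stays behind with its two cyano groups and the oxazolyl group.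

A: As drawn, from left to right, this step is a retro-Diels-Alder loss of an alkene from a bicyclooctadiene to an arene.

B: What would one have said from the structures alone?

A: The forecaster reasoned that the new benzene ring should outweigh the exchange of two carbon-carbon single bonds for two pi bonds. The cyano groups should matter little to that balance, since they would be conjugated on both sides. The oxazolyl group should add some stabilisation by conjugating with the arene. The step was therefore expected to release energy. The forecaster reasoned further that the cyano groups should ease the barrier slightly. Both bridge bonds were expected to stretch in one transition state.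

B: How high is that barrier?

A: The level is ωB97M-V/def2-TZVP//B3LYP-D3(BJ)/def2-SVP in the gas phase and the energies are given in electronic energy, unless something else is named; a barrier is counted from the reactant at its lowest located minimum. In the calculation the step has a 35.1 kcal/mol barrier in electronic energy above the reactant at its lowest located minimum at ωB97M-V/def2-TZVP//B3LYP-D3(BJ)/def2-SVP in the gas phase. The blind forecast of 34.0 kcal/mol for the barrier in electronic energy above the reactant at its lowest located minimum at ωB97M-V/def2-TZVP//B3LYP-D3(BJ)/def2-SVP in the gas phase lies 1.1 kcal/mol under the calculated value and counts as a hit.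

B: And on the same structures with other functionals?

A: Side by side, with the saddle point and the minima on both sides kept as optimised at B3LYP-D3(BJ)/def2-SVP, the barrier in electronic energy above the reactant at its lowest located minimum in the gas phase comes to 27.5 kcal/mol at B3LYP-D3(BJ)/def2-SVP, 32.1 kcal/mol at M06-2X/6-311+G(d,p), 31.8 kcal/mol at PBE0-D3(BJ)/def2-TZVP, 35.4 kcal/mol at ωB97X-D/6-311+G(d,p) and 35.1 kcal/mol at ωB97M-V/def2-TZVP.

B: Measured from the cheapest entry in that series?

A: Taking them in turn, set against B3LYP-D3(BJ)/def2-SVP, M06-2X/6-311+G(d,p)//B3LYP-D3(BJ)/def2-SVP raises the barrier, counted from the reactant at its lowest located minimum, by 4.6 kcal/mol, both in electronic energy in the gas phase. Next, set against B3LYP-D3(BJ)/def2-SVP, PBE0-D3(BJ)/def2-TZVP//B3LYP-D3(BJ)/def2-SVP raises the barrier, counted from the reactant at its lowest located minimum, by 4.3 kcal/mol, both in electronic energy in the gas phase. Then, set against B3LYP-D3(BJ)/def2-SVP, ωB97X-D/6-311+G(d,p)//B3LYP-D3(BJ)/def2-SVP raises the barrier, counted from the reactant at its lowest located minimum, by 7.9 kcal/mol, both in electronic energy in the gas phase.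

B: What does a continuum around the molecule do?

A: In one case, going from the gas phase to a conductor-like polarizable continuum model of acetonitrile at B3LYP-D3(BJ)/def2-SVP, in electronic energy, lowers the barrier, counted from the reactant at its lowest located minimum, by 1.1 kcal/mol. With the other model of that solvent, going from the gas phase to the SMD (solvation model based on density) continuum model of acetonitrile at B3LYP-D3(BJ)/def2-SVP, in electronic energy, moves the barrier, counted from the reactant at its lowest located minimum, by 0.5 kcal/mol, which counts as about the same.

B: And the second solvent?

A: Here going from the gas phase to a conductor-like polarizable continuum model of toluene at B3LYP-D3(BJ)/def2-SVP, in electronic energy, moves the barrier, counted from the reactant at its lowest located minimum, by 0.6 kcal/mol, which counts as about the same. The other model adds this: going from the gas phase to the SMD (solvation model based on density) continuum model of toluene at B3LYP-D3(BJ)/def2-SVP, in electronic energy, moves the barrier, counted from the reactant at its lowest located minimum, by 0.1 kcal/mol, which counts as about the same.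

B: Where does the step lead?

A: The path shows a reaction energy in electronic energy between the minima at the two ends of the path at ωB97M-V/def2-TZVP//B3LYP-D3(BJ)/def2-SVP in the gas phase that comes to 0.9 kcal/mol. The geometries' own functional has a reaction energy in electronic energy between the minima at the two ends of the path at B3LYP-D3(BJ)/def2-SVP in the gas phase that comes to -5.4 kcal/mol. Next comes a reaction energy in electronic energy between the separate, relaxed molecules of the two sides at ωB97M-V/def2-TZVP//B3LYP-D3(BJ)/def2-SVP in the gas phase that comes to 5.3 kcal/mol. The blind forecast of -10.0 kcal/mol for the reaction energy in electronic energy between the separate, relaxed molecules of the two sides at ωB97M-V/def2-TZVP//B3LYP-D3(BJ)/def2-SVP in the gas phase lies 15.3 kcal/mol under the calculated value.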